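`c1coc([CH2:11]/[CH:4]=[CH:3]\[CH:5]=[CH:6]/[CH:1]=[CH2:8])n1>>c1coc(/[CH:11]=[CH:4]/[CH:3]=[CH:5]\[CH:6]=[CH:1]/[CH3:8])n1`

`C1CC([CH2:11]/[CH:4]=[CH:3]\[CH:5]=[CH:6]/[CH:1]=[CH2:8])C1>>C1CC(/[CH:11]=[CH:4]/[CH:3]=[CH:5]\[CH:6]=[CH:1]/[CH3:8])C1`

Read from left to right, both reactions drawn here are of one class: each is a [1,7]-sigmatropic hydrogen shift.

The oxazol-2-yl member and the cyclobutyl member share the same seven-carbon chain, running C11, C4, C3, C5, C6, C1, C8. C11 is a saturated carbon carrying H11, and the other six carbons make up three double bonds: C4-C3, C5-C6 and C1-C8, with C8 as a methylene end. In both reactions H11 passes from one end of this chain to the other: the H11-C11 bond breaks and the H11-C8 bond forms. Along the chain, C11-C4, C3-C5 and C6-C1 each rise to a double bond, while C4-C3, C5-C6 and C1-C8 each drop to a single bond.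

The one change is the group on C11. In the oxazol-2-yl member it is a five-membered ring of three carbons, one oxygen and one nitrogen, joined to C11 through the ring carbon between oxygen and nitrogen. In the cyclobutyl member it is a four-membered ring of carbons. Either way, the group sits directly on C11, an atom that loses its bond to H11. Each product is a triene with a methyl group at C8 on one end and the ring group on C11 at the other.

The energies in both media rest on the geometries optimised in the gas phase; at 1.0 kcal/mol or less a gap counts as too close to call; the numbers compared are electronic energies at B3LYP-D3(BJ)/def2-SVP; the zero of both barriers is the reactant at its lowest located minimum.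

The barriers in the gas phase are 17.1 kcal/mol for the oxazol-2-yl member and 20.7 kcal/mol for the cyclobutyl member: the two lie 3.6 kcal/mol apart, and the oxazol-2-yl member has the lower barrier.

In a conductor-like polarizable continuum model of toluene, the oxazol-2-yl member has a barrier of 17.5 kcal/mol and the cyclobutyl member one of 21.1 kcal/mol: the oxazol-2-yl member has the lower barrier, by 3.6 kcal/mol.

Between the gas phase and the conductor-like model of toluene the two barriers move by +0.4 kcal/mol (the oxazol-2-yl member) and +0.4 kcal/mol (the cyclobutyl member); the gap, the cyclobutyl member's barrier less the oxazol-2-yl member's, stays at +3.6 kcal/mol: unchanged to the tenth.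

With 164 pairs of 66 reactions of this class counted, a single barrier moves by a median of 0.3 kcal/mol, the gap of a pair by a median of 0.1 kcal/mol, signs left aside; eight of ten gaps stay within 0.3 kcal/mol; counted over the 102 pairs whose gap is called in the gas phase: the same order in the conductor-like model of toluene in 98, the other order in none, too close to call in 4; this pair is one of those counted.

Turning to a further pair of the class, the gap in the conductor-like model of toluene is usually found within 0.3 kcal/mol of the gap in the gas phase; the barriers themselves move at least twice as far: 0.3 kcal/mol in the median against 0.1 kcal/mol; none of these numbers says how accurate the continuum model is.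

Here the gap moves by 0.0 kcal/mol, which is within the allowance of 0.3 kcal/mol; the order of the two holds, with the oxazol-2-yl member the lower in the gas phase as in the conductor-like model of toluene.

How often such an estimate holds was counted on some computed cases of the class; for further cases it may hold less often.

The gas-phase barriers are better taken from ωB97M-V/def2-TZVP, which on the same geometries gives 24.4 kcal/mol for the oxazol-2-yl member and 26.9 kcal/mol for the cyclobutyl member.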